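`FC(F)(F)c1cccc(/[CH:4]=[S+:5]/[O-:3])c1.FC(F)(F)[C:1]#[CH:8]>>FC(F)(F)c1cccc([C@H:4]2[S:5][O:3][CH:8]=[C:1]2C(F)(F)F)c1`

`CC(C)/[CH:4]=[S+:5]/[O-:3].FC(F)(F)[C:1]#[CH:8]>>CC(C)[C@H:4]1[S:5][O:3][CH:8]=[C:1]1C(F)(F)F`

One class holds both reactions shown: taken from left to right as drawn, either one is a 1,3-dipolar cycloaddition of a sulfine (a thiocarbonyl oxide) to an alkyne.

Both the 3-(trifluoromethyl)phenyl member and the isopropyl member take the same alkyne, whose C1 carries a trifluoromethyl group and whose C8 carries a hydrogen. Both bring to it a sulfine with the chain C4, S5, O3, in which C4 is doubly bonded to S5, and S5, formally positive, is singly bonded to O3, formally negative. On the left-hand side of each reaction stand these two separate molecules; on the right-hand side stands one molecule, with a ring of five atoms running C4, S5, O3, C8, C1. The right-hand side has two bonds that the left-hand side lacks: C4-C1 and O3-C8. C4-S5 drops to a single bond. C1-C8, a triple bond on the left-hand side, is a double bond on the right-hand side. The formal charges on S5 and O3 are gone. No pair of atoms bonded on the left-hand side comes apart. The one group that is changed stands on C4. In the 3-(trifluoromethyl)phenyl member it is a benzene ring attached through a ring carbon, with its trifluoromethyl group further off, at the meta position; in the isopropyl member it is attached through the carbon that bears the two methyl groups. On each side of both reactions the group is bonded directly to C4, an atom whose bonds change.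

The structures of reactants and products were optimised once, in the gas phase, and both media use them; the four reaction energies are electronic energies, computed at B3LYP-D3(BJ)/def2-SVP; for both members the reaction energy is taken between the separate, relaxed molecules of the two sides, right-hand side less left-hand side; lower means more negative or less positive, and a lower member is named only where the two differ by more than 1.0 kcal/mol.

In the gas phase the 3-(trifluoromethyl)phenyl member shows a reaction energy of -70.7 kcal/mol, the isopropyl member one of -75.5 kcal/mol: the isopropyl member is lower in reaction energy by 4.8 kcal/mol.

For the reaction energy in a conductor-like polarizable continuum model of toluene the calculation returns -68.7 kcal/mol for the 3-(trifluoromethyl)phenyl member and -72.9 kcal/mol for the isopropyl member; the isopropyl member's reaction energy is the lower of the two, by 4.2 kcal/mol.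

The difference, the isopropyl member's reaction energy less the 3-(trifluoromethyl)phenyl member's, is itself a reaction energy: that of a formal exchange, the isopropyl member's reaction run forwards and the 3-(trifluoromethyl)phenyl member's run backwards.

On going from the gas phase to the conductor-like model of toluene the reaction energy of the 3-(trifluoromethyl)phenyl member shifts by +2.0 kcal/mol, the one of the isopropyl member by +2.6 kcal/mol; with its sign, the difference is -4.8 kcal/mol before and -4.2 kcal/mol after the change, 0.6 kcal/mol apart.

For 566 pairs from 461 reactions of the class, signs aside, the median is 2.5 kcal/mol for a reaction energy's shift and 0.3 kcal/mol for a difference's change, and 0.5 kcal/mol bounds the change in eight pairs out of ten; 435 pairs can be ranked in the gas phase, and in the conductor-like model of toluene the ranking is unchanged in 422, reversed in none and lost, as too close, in 13; that count includes this pair.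

In the case of one more pair from this class, no correction is applied: the difference in the gas phase is taken over in the conductor-like model of toluene, and eight times out of ten that misses by 0.5 kcal/mol or less; of the 435 ranked pairs the ranking survives in 422; for a single reaction energy the median shift is 2.5 kcal/mol, two times the difference's 0.3 kcal/mol or more; whether the continuum model is right in itself, these counts do not say.

Held against that rule, this pair's difference changes by 0.6 kcal/mol, outside the rule's 0.5 kcal/mol; and the isopropyl member keeps the lower reaction energy from the gas phase to the conductor-like model of toluene.

How often such an estimate holds was counted on some computed cases of the class; for further cases it may hold less often.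

The def2-SVP basis is too small for the bonds of oxidised sulfur. On the same geometries the more reliable ωB97M-V/def2-TZVP gives gas-phase reaction energies of -60.0 kcal/mol for the 3-(trifluoromethyl)phenyl member and -61.2 kcal/mol for the isopropyl member. In toluene, by the same solvent shifts as above, they become -58.0 kcal/mol for the 3-(trifluoromethyl)phenyl member and -58.6 kcal/mol for the isopropyl member, so there the two reaction energies are too close to rank.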